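`C[O:9][C@H:5](N)[O:8][C:6]#N`

O9-C6, O8-C6 and C5-O9 are the bonds to settle in `C[O:9][C@H:5](N)[O:8][C:6]#N>>N[CH:5]=[O:8].C[O:9][C:6]#N`: which is made, and which broken? In this step, as in every member of its class, a carbon-oxygen bond forms, two carbon-oxygen bonds break and a carbon-oxygen single bond becomes a double bond; the members are steps that start from one molecule, all from two public data sets and recomputed here. For the class it counts which bonds change and which of them share an atom, nothing else in the molecule; no member has more than 10 non-hydrogen atoms.

What does the starting molecule carry at its reacting atoms? C5 is a stereocentre as drawn and bears four different partners: a hydrogen, an amino group, O9 and O8. O9 joins C5 to a methyl group. O8 links C5 to C6, and C6 is the carbon of a cyano group, triple-bonded to its nitrogen. O9 and C6 stand three bonds apart in the drawing, by way of C5 and O8.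

Which bond does what? O9-C6 forms, joining the methoxy oxygen to the cyano carbon. O8-C6 breaks, and C5-O9 breaks. C5-O8 rises to a double bond.

What stands on the far side? Two molecules stand there. In formamide, `N[CH:5]=[O:8]`, C5 bears its hydrogen, the amino group and a doubly bonded O8. In methyl cyanate, `C[O:9][C:6]#N`, the cyano carbon C6 now bears O9.

What do the reacting atoms form at the saddle point? There C5, O8, C6 and O9 form a ring of four atoms.

In this class one molecule passes through the saddle point; level, geometries and harmonic frequencies: B3LYP-D3(BJ)/def2-SVP, gas phase; both barriers count from the minimum at the reactant end of the path. The zero-point energy is the vibrational energy left at absolute zero; the saddle point's share less the starting point's is added to the electronic barrier. With zero-point energy the barrier of this step reads 50.8 kcal/mol, in electronic energy 52.3 kcal/mol: they differ by the correction, -1.5 kcal/mol. Over 110 counted steps of the class: a median correction of -2.7 kcal/mol, -3.4 kcal/mol to -1.6 kcal/mol for four in five; this step's correction lies over that range. On a further step of the class take 2.7 kcal/mol off the electronic barrier and keep a margin of 1.1 kcal/mol: that held in at least four of five counted steps. On this step the rule predicts 49.6 kcal/mol, the calculation finds 50.8 kcal/mol, 1.2 kcal/mol away, outside the margin.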